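A: Start with what the forecaster could see. It had the two drawn structures, `C[CH2:8][C:1](=O)[CH:2]=[C:3]=N` and `[H]/N=C(\C=C=O)CC`, the list of bonds that change, the level and the medium. It had no energy, no optimised geometry and no frequency.

B: And what do the drawings alone say?

A: An ethyl group moves. Its methylene carbon C8 sits on the carbonyl carbon C1 in the reactant and on C3 in the product. C8-C1 breaks and C8-C3 forms. C2 lies between C1 and C3, so the reacting atoms C8, C1, C2 and C3 close a ring of four.

B: How did the forecaster get from there to a barrier?

A: The forecaster reasoned that a saturated carbon has only its single sigma orbital to offer while it bridges two positions. It expected the climb to cost more than a hydrogen shift would, yet to stay below what outright homolysis would demand.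

B: And the geometry?

A: The forecaster thought that the step had hardly any driving force. It therefore expected a central transition state. The migrating carbon should sit roughly equidistant from its old and its new partner, and the forming contact was expected to be only slightly the longer one.

B: Fine. Now the optimised saddle point. Is it a genuine one for this motion?

A: The frequency analysis yields a single imaginary frequency of 750i cm-1. Within that mode, C8-C3 makes up 51% of the stretching of the two forming and breaking bonds in the imaginary mode, and C8-C1 makes up 49% of the stretching of the two forming and breaking bonds in the imaginary mode.

B: Then the new bond. Where does C8 stand relative to C3?

A: The saddle point has a C8-C3 distance of 2.04 Å at the transition state. On that distance, the forecast of 2.05 Å for C8-C3 is 0.01 Å longer than the calculated value and counts as a hit.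

B: For reference, what is the finished bond?

A: The optimised product shows a C8-C3 distance of 1.52 Å at the product end of the path.

B: And the bond being given up?

A: It begins from a C8-C1 distance of 1.52 Å at the reactant end of the path. The calculation finds a C8-C1 distance of 1.95 Å at the transition state. The forecast of 1.95 Å for C8-C1 is exactly the calculated value and counts as a hit.

B: Lengths are one measure. What do the bond orders say about how far each bond has come?

A: A convention is needed here: charges are IAO charges and bond orders are Wiberg bond orders in the IAO basis, at B3LYP-D3(BJ)/def2-SVP. For the new bond, C8-C3 stands at 39% of its change in bond order at the transition state. For the old one, C8-C1 stands at 53% of its change in bond order.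

B: And the two as a pair?

A: Averaging is done by the analysis itself: on average the two forming and breaking bonds stand at 46% of their change in bond order. The same analysis assigns a synchronicity of 0.85 at the transition state. As to where the saddle point lies along the path, the blind forecast that the transition state would be central holds: the transition state is central.

B: Does the backbone take part at that point?

A: The backbone appears as C1-C2 with a bond order of 1.35 at the transition state and C2-C3 with a bond order of 1.29.

B: Any intermediate on the way?

A: Following the path from the saddle point in both directions, the path runs in one stage.

B: Does C8 change its charge while it bridges?

A: The analysis assigns a charge of -0.28 e on C8 at the reactant end of the path and a charge of -0.36 e on C8 at the transition state.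

B: Then the energies. What is the convention?

A: Throughout, barriers are counted from the minimum at the reactant end of the path; unless something else is named they are given in electronic energy, in the gas phase, at ωB97M-V/def2-TZVP//B3LYP-D3(BJ)/def2-SVP. The two minima are linked by a reaction energy of -3.4 kcal/mol in electronic energy between the minima at the two ends of the path at ωB97M-V/def2-TZVP//B3LYP-D3(BJ)/def2-SVP in the gas phase. At this level, the step has somewhat more driving force than the forecaster expected.

B: And the height of the saddle point?

A: The climb comes out as a barrier of 63.3 kcal/mol in electronic energy above the minimum at the reactant end of the path at ωB97M-V/def2-TZVP//B3LYP-D3(BJ)/def2-SVP in the gas phase. Set against this number, the blind forecast of 42.0 kcal/mol for the barrier in electronic energy above the minimum at the reactant end of the path at ωB97M-V/def2-TZVP//B3LYP-D3(BJ)/def2-SVP in the gas phase lies 21.3 kcal/mol under the calculated value.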